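Student: What happens when these two molecules combine, and which of them gives electrons?

Tutor: Begin with the frontier orbitals of the two molecules in `Cl[C:3]#[N+:8][O-:2].CC(C)(Br)[CH:4]=[O:9]>>CC(C)(Br)[C@H:4]1[O:2][N:8]=[C:3](Cl)[O:9]1`. Partner A is `[O-:2][N+:8]#[C:3]Cl`, which bears O2, C3 and N8, and partner B is `CC(C)(Br)[CH:4]=[O:9]`, which bears C4 and O9. For partner A the calculation has the HOMO of partner A at -7.2 eV at B3LYP-D3(BJ)/def2-SVP and the LUMO of partner A at -0.6 eV at B3LYP-D3(BJ)/def2-SVP. Partner B comes with the HOMO of partner B at -7.3 eV at B3LYP-D3(BJ)/def2-SVP and the LUMO of partner B at -1.6 eV at B3LYP-D3(BJ)/def2-SVP. Which pairing of a filled orbital with an empty one lies closer? The gap from the HOMO of partner A to the LUMO of partner B at B3LYP-D3(BJ)/def2-SVP, 5.6 eV, is smaller than the gap from the HOMO of partner B to the LUMO of partner A at B3LYP-D3(BJ)/def2-SVP, 6.7 eV.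

The step drawn here, read from left to right, is a 1,3-dipolar cycloaddition of a nitrile oxide to a carbonyl group.

Now read the drawing atom by atom. Which bonds have to form, and which groups sit on the reacting atoms? Two bonds form, C3-O9 and O2-C4, and a ring of five atoms closes through C3, N8, O2, C4 and O9. Chlorine stands on C3. C4 carries a hydrogen and a carbon that bears bromine and two methyl groups. C3-N8 is drawn triple on the left and double on the right, and O9-C4 drops to a single bond.

How long are the two new bonds at the saddle point? The optimised structure has 1.97 Å for C3-O9 and 2.19 Å for O2-C4 at the transition state. The same two bonds end at a C3-O9 distance of 1.35 Å at the product end of the path and an O2-C4 distance of 1.43 Å.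

How far has each one come, and where between the two ends does the saddle point lie? The bond orders are of Wiberg's kind, in the IAO basis and the charges are IAO charges, at B3LYP-D3(BJ)/def2-SVP. The new bonds stand at a bond order of 0.29 for C3-O9 at the transition state and a bond order of 0.26 for O2-C4. The two forming bonds have made 28% of their change in bond order on average, and O2-C4 and C3-O9 are about equally far along at the transition state. The saddle point is early, and the path runs in one stage.

Back to your question: which partner gives electrons? Partner A has given up 0.05 e of charge at the transition state, and partner B has taken up 0.05 e of charge at the transition state.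

What does it cost to bend each partner into shape, and what comes back once they interact? The setting, unless another is named: electronic energy with zero-point energy, ωB97M-V/def2-TZVP//B3LYP-D3(BJ)/def2-SVP, the gas phase, with a barrier measured from the complex of the two partners. The 20.2 kcal/mol of electronic energy to distort partner A, the 5.0 kcal/mol of electronic energy to distort partner B and the electronic interaction energy of -19.8 kcal/mol between them add up to the barrier of 5.4 kcal/mol in electronic energy above the separated molecules at B3LYP-D3(BJ)/def2-SVP in the gas phase.

How high is the climb in the chosen setting? The calculation gives a barrier of 14.3 kcal/mol in electronic energy with zero-point energy above the complex of the two partners at ωB97M-V/def2-TZVP//B3LYP-D3(BJ)/def2-SVP in the gas phase. And where does the step end? Its two ends are separated by a -40.0 kcal/mol reaction energy in electronic energy with zero-point energy between the minima at the two ends of the path at ωB97M-V/def2-TZVP//B3LYP-D3(BJ)/def2-SVP in the gas phase.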